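`[CH2:7]=[S+:1][O-:6].O=C/[CH:5]=[CH:3]/C(F)(F)F`

Notes to self, for when I come back to this step. On the alkene, C5 carries the formyl group and C3 carries the trifluoromethyl group. The other partner is a three-atom chain: the methylene end C7, then S1 with a formal positive charge, then O6 with a formal negative charge. The drawing in full: `[CH2:7]=[S+:1][O-:6].O=C/[CH:5]=[CH:3]/C(F)(F)F>>O=C[C@H:5]1[CH2:7][S:1][O:6][C@@H:3]1C(F)(F)F`.

Reading across the arrow, C7-C5 and O6-C3 form. C7-S1 drops to a single bond, and so does C5-C3. The product ring has five atoms, running C5, C7, S1, O6, C3 and back to C5. The formyl group stays on C5 and the trifluoromethyl group stays on C3, so both end up on neighbouring ring carbons. S1 keeps its links to C7 and O6.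

The step drawn here, read from left to right, is a 1,3-dipolar cycloaddition of a sulfine (a thiocarbonyl oxide) to an alkene.

The saddle point, endo and with the formyl group s-cis to the C5-C3 double bond, has the reacting atoms in a ring of five atoms. It and the minima on both sides were optimised at B3LYP-D3(BJ)/def2-SVP, and each other level in these notes is a single point on those geometries. Three things to pin down for this one saddle point. How far does the barrier shift at each other level? What does the barrier come to at each level? And what is the reaction energy at each?

What follows is electronic energy at B3LYP-D3(BJ)/def2-SVP in the gas phase wherever nothing else is named, with each barrier counted from the separated molecules.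

Shifts come first, taken one basis set after another. Going from B3LYP-D3(BJ)/def2-SVP to M06-2X/6-31G(d)//B3LYP-D3(BJ)/def2-SVP, in electronic energy in the gas phase, raises the barrier, counted from the separated molecules, by 1.6 kcal/mol. On to the next basis set: going from B3LYP-D3(BJ)/def2-SVP to M06-2X/6-311+G(d,p)//B3LYP-D3(BJ)/def2-SVP, in electronic energy in the gas phase, raises the barrier, counted from the separated molecules, by 4.3 kcal/mol. The third basis set completes the series: going from B3LYP-D3(BJ)/def2-SVP to M06-2X/def2-TZVP//B3LYP-D3(BJ)/def2-SVP, in electronic energy in the gas phase, raises the barrier, counted from the separated molecules, by 10.9 kcal/mol.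

Now the barriers themselves, in that order of levels, starting from the level of the optimisation. The step has a barrier in electronic energy above the separated molecules at B3LYP-D3(BJ)/def2-SVP in the gas phase that comes to 3.7 kcal/mol. Next in the row comes a barrier in electronic energy above the separated molecules at M06-2X/6-31G(d)//B3LYP-D3(BJ)/def2-SVP in the gas phase that comes to 5.3 kcal/mol. After that stands a barrier in electronic energy above the separated molecules at M06-2X/6-311+G(d,p)//B3LYP-D3(BJ)/def2-SVP in the gas phase that comes to 8.1 kcal/mol. The row closes with a barrier in electronic energy above the separated molecules at M06-2X/def2-TZVP//B3LYP-D3(BJ)/def2-SVP in the gas phase that comes to 14.6 kcal/mol.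

Now the whole step, from the two reactants to the ring, in the same order. The calculation gives a reaction energy in electronic energy between the separate, relaxed molecules of the two sides at B3LYP-D3(BJ)/def2-SVP in the gas phase that comes to -44.2 kcal/mol. Next in this row comes a reaction energy in electronic energy between the separate, relaxed molecules of the two sides at M06-2X/6-31G(d)//B3LYP-D3(BJ)/def2-SVP in the gas phase that comes to -52.5 kcal/mol. After that stands a reaction energy in electronic energy between the separate, relaxed molecules of the two sides at M06-2X/6-311+G(d,p)//B3LYP-D3(BJ)/def2-SVP in the gas phase that comes to -47.5 kcal/mol. This row closes with a reaction energy in electronic energy between the separate, relaxed molecules of the two sides at M06-2X/def2-TZVP//B3LYP-D3(BJ)/def2-SVP in the gas phase that comes to -36.3 kcal/mol.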